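`COC(=O)[C:1]1=[C:8](c2cccc(C#N)c2)[N:5](C)[C:9](=[O:10])[C:3]1=[O:6]`

The bonds that have to break are N5-C9 and C9-C3, in the reaction `COC(=O)[C:1]1=[C:8](c2cccc(C#N)c2)[N:5](C)[C:9](=[O:10])[C:3]1=[O:6]>>COC(=O)[C:1](/[C:8](c1cccc(C#N)c1)=[N:5]/C)=[C:3]=[O:6].[C-:9]#[O+:10]`. The step drawn here, read from left to right, is a loss of carbon monoxide from a pyrrole-2,3-dione to an imidoylketene. The reactant `COC(=O)[C:1]1=[C:8](c2cccc(C#N)c2)[N:5](C)[C:9](=[O:10])[C:3]1=[O:6]` is built on a five-membered ring of C1, C8, N5, C9 and C3, with one nitrogen and four carbons. Within that ring, C1 and C8 are joined by a carbon-carbon double bond. C9 is an amide carbonyl carbon, double-bonded to O10 and single-bonded to N5. C3 is a ketone carbonyl carbon, bearing O6 and lying between C9 and C1. C1 carries the methyl ester group, C8 carries a phenyl ring with a cyano group in the meta position, and N5 carries a methyl group. Both bonds that break end at C9, and the ring opens as C9 leaves with O10 to give `[C-:9]#[O+:10]`, carbon monoxide, drawn with a formal negative charge on C9 and a formal positive charge on O10. C9-O10 rises to a triple bond. The other product, `C/[N:5]=[C:8](/[C:1](=[C:3]=[O:6])C(=O)OC)c1cccc(C#N)c1`, has no ring apart from the phenyl ring. In it, N5-C8 rises to a double bond, which makes the methyl-bearing nitrogen an imine nitrogen. C1-C8 drops to a single bond, and C3-C1 rises to a double bond. The atoms C1, C3 and O6 make up the ketene unit of this product. All barriers rest on electronic energies from B3LYP-D3(BJ)/def2-SVP; the zero of every barrier is the reactant at its lowest located minimum; a solvent model enters by single points alone, on the geometries optimised in the gas phase. For this step a barrier of 50.3 kcal/mol in a conductor-like polarizable continuum model of acetonitrile stands beside one of 52.0 kcal/mol in the SMD (solvation model based on density) continuum model of acetonitrile; that makes a shift of +1.7 kcal/mol. Taking the 245 counted steps of the class together, the median shift of the barrier is +1.6 kcal/mol; eight of ten lie between +1.3 kcal/mol and +1.9 kcal/mol; this step, itself counted, lies within that span. With a further step of the class in view, the class's rule gives that step's barrier in the SMD model of acetonitrile as the one in the conductor-like model of acetonitrile plus 1.6 kcal/mol, the margin being 0.3 kcal/mol, the span's greatest distance from the median; the margin is on the shift alone, not on how true either model is. With this step's own numbers the rule reads 50.3 kcal/mol plus 1.6 kcal/mol, or 51.9 kcal/mol; computed in the SMD model of acetonitrile, the barrier is 52.0 kcal/mol; the gap, 0.1 kcal/mol, lies inside the margin; without the 1.6 kcal/mol of the rule the gap is 1.7 kcal/mol.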